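`CO[C:2]1=[C:4](C(C)(C)C)[CH2:1][S:7](=O)(=O)[CH2:6]1>>CO[C:2]([C:4](C(C)(C)C)=[CH2:1])=[CH2:6].O=[S:7]=O`

`CO[C:2]1=[C:4](F)[CH2:1][S:7](=O)(=O)[CH2:6]1>>CO[C:2]([C:4](F)=[CH2:1])=[CH2:6].O=[S:7]=O`

Read from left to right, both reactions drawn here are of one class: each is a cheletropic loss of sulfur dioxide from a 3-sulfolene to a diene.

The tert-butyl member and the fluoro member share one ring skeleton and one set of bond changes. Each reactant is a five-membered cyclic sulfone with a methoxy group on its ring double bond. Sulfur S7 carries two oxygens and is bonded to the methylene carbons C1 and C6. C2 and C4 close the ring and share its double bond, and the methoxy group stands on C2. In both reactions two bonds break, C1-S7 and C6-S7, and no new bond joins atoms that were apart. As drawn, C1-C4 rises to a double bond, C2-C6 rises to a double bond, and C4-C2 drops to a single bond. The one change between the members is on C4, which bears a tert-butyl group in the tert-butyl member and a fluorine atom in the fluoro member. C4 keeps its three neighbours, so the group stands on an atom that neither gains nor loses a neighbour. That atom is directly bonded to C1, which loses its bond to S7, and it lies two bonds from C6. The products are sulfur dioxide, made up of S7 and its two oxygens, and an open-chain diene. In that diene C1 and C6 are terminal methylene carbons, the methoxy group stands on C2, and the tert-butyl group or the fluorine atom stands on C4.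

One set of geometries, from the gas phase, serves both media; a gap is called only where it is larger than 1.0 kcal/mol; the zero of both barriers is the reactant at its lowest located minimum; every barrier below is an electronic energy at B3LYP-D3(BJ)/def2-SVP. In the gas phase the barrier is 17.6 kcal/mol for the tert-butyl member and 19.5 kcal/mol for the fluoro member: the two lie 1.9 kcal/mol apart, and the tert-butyl member has the lower barrier. The tert-butyl member comes to a barrier of 17.9 kcal/mol in a conductor-like polarizable continuum model of toluene, the fluoro member to one of 18.9 kcal/mol: the two lie 1.0 kcal/mol apart, too close to call. Going from the gas phase to the conductor-like model of toluene, the barrier of the tert-butyl member moves by +0.3 kcal/mol, that of the fluoro member by -0.6 kcal/mol: the gap (the fluoro member's barrier less the tert-butyl member's) goes from +1.9 kcal/mol to +1.0 kcal/mol and so moves by 0.9 kcal/mol. Over 397 counted pairs, made of 293 reactions of this class, the median size of a barrier's move is 0.6 kcal/mol, that of a gap's move 0.4 kcal/mol; 0.8 kcal/mol or less is the move of eight gaps in ten; among the 225 pairs with a called gap in the gas phase the order is the same in the conductor-like model of toluene for 197, the other way round for none and too close to call for 28; this pair is one of those counted. When a further pair of the class is taken up, take the gap in the gas phase as the estimate of the gap in the conductor-like model of toluene, usually to within 0.8 kcal/mol; against a gap's 0.4 kcal/mol, a barrier's own median move is 0.6 kcal/mol: more, but not twice as much; the 0.8 kcal/mol comes from the spread of the gaps' moves and says nothing of the error of the continuum model. With 0.9 kcal/mol, the move of this pair's gap lies beyond the allowance of 0.8 kcal/mol; and the order that is called in the gas phase cannot be called in the conductor-like model of toluene.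

How often such an estimate holds was counted on some computed cases of the class; for further cases it may hold less often.

Outside that comparison, on the same geometries, the more reliable ωB97M-V/def2-TZVP gives gas-phase barriers of 31.8 kcal/mol for the tert-butyl member and 32.4 kcal/mol for the fluoro member. By those values the two barriers are too close to rank.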